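`C[C:1]#[N+:5][O-:3].O=C[C:2](Cl)=[CH2:7]`

The ring in which the bonds change at the saddle point has five atoms, C1, N5, O3, C2 and C7, and they come from the two molecules of this reaction: `C[C:1]#[N+:5][O-:3].O=C[C:2](Cl)=[CH2:7]>>C[C:1]1=[N:5][O:3][C@@:2](Cl)(C=O)[CH2:7]1`. Three of these atoms belong to the nitrile oxide `C[C:1]#[N+:5][O-:3]`, where they form an open chain: C1 carries a methyl group and is triple-bonded to N5, N5 bears a formal positive charge, and O3 at the far end bears a formal negative charge. The other two belong to `[CH2:7]=[C:2](Cl)C=O`, where C2 and C7 share a double bond: C7 is a methylene end, and C2 carries a chlorine atom and a formyl group. The formyl group keeps its carbon-oxygen double bond, and none of its atoms belongs to the ring of reacting atoms.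

The two ends of the chain, C1 and O3, meet the two ends of the double bond in the product `C[C:1]1=[N:5][O:3][C@@:2](Cl)(C=O)[CH2:7]1`. The orientation can be read from the drawing: C1 binds the methylene end C7, and O3 binds C2, the carbon with the chlorine and the formyl group. Two bonds form, C1-C7 and O3-C2, in the same step. The drawn product is a five-membered ring with one carbon-nitrogen double bond and one nitrogen-oxygen single bond. Both formal charges of the nitrile oxide are absent from it. C2 now has four different substituents, O3, C7, chlorine and the formyl group, and the product is drawn as one mirror form. At the transition state the formyl group is s-cis to the reacting C2-C7 double bond.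

No structure was relaxed in a solvent: each number there rests on single points at the gas-phase geometries and is set against the gas phase; energies are electronic, at B3LYP-D3(BJ)/def2-SVP, the barrier counted from the complex of the two partners; 0.5 kcal/mol or less counts as about the same. The calculation gives a barrier of 11.9 kcal/mol in the gas phase. In acetonitrile the conductor-like model lowers the barrier by 1.0 kcal/mol and SMD lowers it by 1.3 kcal/mol. In toluene the conductor-like model lowers the barrier by 0.5 kcal/mol and SMD lowers it by 0.5 kcal/mol: both count as about the same as in the gas phase. Acetonitrile and toluene leave the barrier about where the other does, 0.5 kcal/mol apart, both in the conductor-like model. By charge is meant the IAO charge. The labelled atoms are, as drawn, the nitrile carbon C1, its nitrogen N5 and oxygen O3, and the alkene carbons C2 and C7; at them C1-C7 and O3-C2 form, C1-N5 drops to a double bond, and C7-C2 drops to a single bond. The labelled atoms bear about as much charge, whatever its sign, at the transition state as at the reactant end of the path. In every 100 steps computed alike whose labelled atoms bear about as much charge, signs aside, at the transition state, acetonitrile in the conductor-like model lowers the barrier in 51, raises it in 16 and leaves it about the same in 33: this step belongs to the 51 with the lower barrier; in SMD acetonitrile lowers this step's barrier.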